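Bonds to make and break are read off `COC(=O)[N-:1][N+:4](C)=[CH2:2].c1cc([C:3]#[CH:5])ccn1>>COC(=O)[N:1]1[N:4](C)[CH2:2][C:3](c2ccncc2)=[CH:5]1`: C2-C3 and N1-C5 form, and none breaks outright. As drawn, from left to right, this step is a 1,3-dipolar cycloaddition of an azomethine imine to an alkyne. The azomethine imine `[CH2:2]=[N+:4](C)[N-:1]C(=O)OC` is a chain of three atoms, C2, N4 and N1. C2 is a methylene end, joined by a double bond to N4. N4 carries a methyl group and the formal positive charge. N1 carries the formal negative charge and a methoxycarbonyl group, a carbonyl whose other oxygen bears a methyl group. The alkyne `[CH:5]#[C:3]c1ccncc1` is a pyridine ring with an ethynyl group on the ring carbon opposite the ring nitrogen. C3 is the inner alkyne carbon, bonded to that ring carbon, and C5 is the terminal alkyne carbon, bearing one hydrogen. C2-N4 drops to a single bond and C3-C5 drops to a double bond. New in `COC(=O)[N:1]1[CH:5]=[C:3](c2ccncc2)[CH2:2][N:4]1C` is an uncharged five-membered ring that holds both nitrogens: C2 is now a ring methylene between N4 and C3, C3 is an alkene carbon bearing the pyridine ring, and C5 is an alkene carbon bonded to N1, which bears the methoxycarbonyl group. Gas phase, electronic energies, barriers from the separated molecules; the geometries come from B3LYP-D3(BJ)/def2-SVP. 9.3 kcal/mol at M06-2X/def2-TZVP, 8.0 kcal/mol at ωB97M-V/def2-TZVP: this step's barrier moves by -1.3 kcal/mol between the two. In its class, 54 steps computed alike, the same change comes to -0.8 kcal/mol in the median and to between -1.3 kcal/mol and -0.4 kcal/mol in eight of ten: this step lies at the lower edge of that span. For a next step of this class computed alike: add the class's median to the barrier at M06-2X/def2-TZVP and allow for 0.5 kcal/mol: in eight of ten or more of these steps the sum lay that near the barrier at ωB97M-V/def2-TZVP. Taken as it is, this step's barrier at M06-2X/def2-TZVP misses the one at ωB97M-V/def2-TZVP by 1.3 kcal/mol; once the median is added the distance is 0.5 kcal/mol (the sum: 8.5 kcal/mol): within the allowance. This step does not belong to the 54 steps counted.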